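In `C[C:9]#[CH:2].COc1ccc([S:3][OH:6])cc1>>COc1ccc([S@@:3](/[CH:2]=[CH:9]/C)=[O:6])cc1`, a methyl group sits on C9 of the alkyne and a hydrogen on C2, while an aryl ring sits on S3 of the sulfenic acid, whose O6 carries H6. The alkyne is `[CH:2]#[C:9]C` and the acid is `COc1ccc([S:3][OH:6])cc1`, with a methoxy group on the ring para to sulfur. The one molecule on the right is the vinyl sulfoxide `C/[CH:9]=[CH:2]/[S@@:3](=[O:6])c1ccc(OC)cc1`. The step drawn here, read from left to right, is a syn addition of a sulfenic acid to an alkyne over five centres, giving the vinyl sulfoxide. On the product side, C2-S3 is a new bond, joining the alkyne's terminal carbon to sulfur. H6 passes from O6 to C9: O6-H6 is lost and C9-H6 is a new bond. C9-C2, triple in the alkyne, is drawn double in the product. The sulfur-oxygen link, single in the acid, is drawn double in the sulfoxide. S3 bears the aryl ring, C2 and O6, and is drawn with a defined configuration. C2 carries S3 and its hydrogen, and C9 carries the methyl group and the former H6. Across the carbon-carbon double bond, the methyl group is drawn trans to S3 and H6 cis to it. One set of geometries, optimised at B3LYP-D3(BJ)/def2-SVP, serves both levels; a reaction energy is the difference between the separate, relaxed molecules of the two sides; the comparison is of electronic energies in the gas phase. This step's reaction energy reads -18.5 kcal/mol at B3LYP/def2-SVP and -24.3 kcal/mol at B3LYP-D3(BJ)/def2-SVP: the reaction energy shifts by -5.8 kcal/mol. For this class (289 counted steps), shifts run from -9.7 kcal/mol to -5.6 kcal/mol in eight cases of ten, with a median of -7.2 kcal/mol; this step, one of those counted, lies inside that span. As to a further step of the class, the estimate of the reaction energy at B3LYP-D3(BJ)/def2-SVP is the value at B3LYP/def2-SVP less 7.2 kcal/mol, with a margin of 2.5 kcal/mol, as far as that span reaches from the median; the margin is on the shift between the two levels alone, not on how accurate either level is. Applied to this step, the rule turns -18.5 kcal/mol into -25.7 kcal/mol (less 7.2 kcal/mol); the value computed at B3LYP-D3(BJ)/def2-SVP is -24.3 kcal/mol; 1.4 kcal/mol apart, inside the margin.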